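In the azide `N#CC[N:1]=[N+:6]=[N-:2]`, N1 carries a cyanomethyl group, N6 is the central nitrogen with the formal positive charge, and N2 is the terminal nitrogen with the formal negative charge. In the alkene `COC(OC)[CH:4]=[CH2:9]`, C4 bears the carbon that holds two methoxy groups, while C9 is an unsubstituted methylene end. The product `COC(OC)[C@H:4]1[N:1](CC#N)[N:6]=[N:2][CH2:9]1` joins the substituted nitrogen to the substituted carbon. Two bonds form, N1-C4 and N2-C9. C4-C9 drops to a single bond, and N1-N6 drops to a single bond as well. At the saddle point the reacting atoms N1, N6, N2, C9 and C4 form a ring of five atoms. The saddle point and the minima on both sides were optimised at B3LYP-D3(BJ)/def2-SVP; every other level enters as a single point on these structures. How high is the barrier of this step, and how much energy does the ring closure release? As a convention, energies are given in electronic energy at B3LYP-D3(BJ)/def2-SVP in the gas phase, unless something else is named, and a barrier is counted from the separated molecules. At the level of the geometries the computed values are a barrier of 6.1 kcal/mol in electronic energy above the separated molecules at B3LYP-D3(BJ)/def2-SVP in the gas phase and a reaction energy in electronic energy between the separate, relaxed molecules of the two sides at B3LYP-D3(BJ)/def2-SVP in the gas phase that comes to -37.0 kcal/mol. What do the other levels assign to this saddle point? The single point with the related level gives a barrier of 13.8 kcal/mol in electronic energy above the separated molecules at B3LYP/6-31G(d)//B3LYP-D3(BJ)/def2-SVP in the gas phase. Against the starting level, in electronic energy in the gas phase, the change from B3LYP-D3(BJ)/def2-SVP to B3LYP/6-31G(d)//B3LYP-D3(BJ)/def2-SVP raises the barrier, counted from the separated molecules, by 7.7 kcal/mol. The next family of levels begins with a barrier of 10.3 kcal/mol in electronic energy above the separated molecules at ωB97X-D/def2-SVP//B3LYP-D3(BJ)/def2-SVP in the gas phase. Here, in electronic energy in the gas phase, the change from B3LYP-D3(BJ)/def2-SVP to ωB97X-D/def2-SVP//B3LYP-D3(BJ)/def2-SVP raises the barrier, counted from the separated molecules, by 4.2 kcal/mol. With the next basis set the calculation finds a barrier of 12.6 kcal/mol in electronic energy above the separated molecules at ωB97X-D/6-311+G(d,p)//B3LYP-D3(BJ)/def2-SVP in the gas phase. For this pair, in electronic energy in the gas phase, the change from B3LYP-D3(BJ)/def2-SVP to ωB97X-D/6-311+G(d,p)//B3LYP-D3(BJ)/def2-SVP raises the barrier, counted from the separated molecules, by 6.5 kcal/mol. The remaining single point yields a barrier of 13.6 kcal/mol in electronic energy above the separated molecules at ωB97M-V/def2-TZVP//B3LYP-D3(BJ)/def2-SVP in the gas phase, beside a reaction energy in electronic energy between the separate, relaxed molecules of the two sides at ωB97M-V/def2-TZVP//B3LYP-D3(BJ)/def2-SVP in the gas phase that comes to -37.5 kcal/mol. Finally, in electronic energy in the gas phase, the change from B3LYP-D3(BJ)/def2-SVP to ωB97M-V/def2-TZVP//B3LYP-D3(BJ)/def2-SVP raises the barrier, counted from the separated molecules, by 7.5 kcal/mol.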